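Which bonds have to be made and which broken in `C[C:4](=O)[NH2:6].C[CH:9](C)[C:1](=O)O>>C[C:4](=O)[CH:9](C)C.O=[C:1](O)[NH2:6]`? C9-C4 and C1-N6 form; C9-C1 and C4-N6 break.

In this step, as in every member of its class, a carbon-carbon bond forms, a carbon-nitrogen bond forms, a carbon-carbon bond breaks and a carbon-nitrogen bond breaks; the members are steps that start from two molecules, all from a public data set and recomputed here. Membership goes by the changing bonds and by which of them share an atom, not by what else the molecules bear; the largest member has 10 non-hydrogen atoms.

What is the molecule that brings C4 and N6? It is acetamide, `C[C:4]([NH2:6])=O`. C4 is a carbonyl carbon and bears a methyl group, a doubly bonded oxygen and the nitrogen N6. N6 carries two hydrogens and has C4 as its one bond to carbon.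

What is the molecule that brings C1 and C9? It is isobutyric acid, `C[CH:9](C)[C:1](=O)O`. C1 is the carbon of the carboxylic acid group and bears a doubly bonded oxygen, a hydroxyl oxygen and C9. C9 carries one hydrogen and two methyl groups. Both molecules are neutral, and no atom of either carries a formal charge.

What do the four reacting atoms make at the saddle point? They form a ring of four atoms, in which C4 and C1 stand opposite each other, and so do N6 and C9. Each of the two carbonyl carbons has N6 and C9 as its neighbours in that ring.

What is new on the right of the arrow? C4 now bears C9 in place of N6, and the product is a ketone, `C[C:4](=O)[CH:9](C)C`. C1 now bears N6 in place of C9, and the product is carbamic acid, `NC(=O)O`.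

B3LYP-D3(BJ)/def2-SVP for energies, geometries and harmonic frequencies alike, ideal gases at 298.15 K and 1 atm each; in this class two molecules meet at the saddle point, and barriers count from the separated molecules. A free energy of activation holds more than the electronic barrier: the changes in zero-point energy and thermal enthalpy, and the entropy change times minus the temperature. +15.7 kcal/mol: that is the correction of this step, whose barrier is 78.5 kcal/mol in electronic energy and 94.2 kcal/mol in free energy. +16.2 kcal/mol is the entropy term by itself: where two molecules moved and turned freely, one unit does so at the saddle point, and the rest has become vibration. Counted over 34 of the class's steps, the correction has a median of +13.6 kcal/mol; the middle four fifths reach from +12.4 kcal/mol to +15.6 kcal/mol; the step told here lies over that range. With only the electronic barrier of a further step in hand: add 13.6 kcal/mol, keep 2.0 kcal/mol as margin; at least four of five counted steps lay inside. This step's own sum, 92.1 kcal/mol, misses the computed 94.2 kcal/mol by 2.1 kcal/mol: outside the margin. On the same geometries the more reliable ωB97M-V/def2-TZVP gives this step an electronic barrier of 86.7 kcal/mol.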